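Two bonds change in `COc1[c:8]([Cl:9])nc(nc1NC1CCCC1)N1CCN(C)CC1.C1[NH:5]CCC1>>C1CN(c2n[c:8](c(OC)c(n2)NC2CCCC2)[NH+:5]2CCCC2)CCN1C.[Cl-:9]`: C8-N5 forms and C8-Cl9 breaks. In kind, the step is an attack by a neutral amine on a chlorine-bearing heteroaryl carbon.

What do the structures show around these atoms? C8 belongs to a six-membered ring with two ring nitrogens. It is bonded to one of those nitrogens, to the ring carbon that bears the methoxy group, and to Cl9. N5 is the nitrogen of the pyrrolidine, and it keeps its hydrogen in the product. Both reactants are neutral. The products are a cation with its formal positive charge on N5, and a chloride ion.

How high is the barrier of this step, and how many numbers can one saddle point carry? For a first figure, values are gas-phase electronic energy, counted from the isolated molecules, where nothing else is named. The source of energies and structures is OrbMol v2 (a neural network potential). The step has a barrier of 14.1 kcal/mol above the separate molecules, in electronic energy. The path was followed from one starting conformer.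

Does the figure stay put when the kind of energy changes? The next kind to place is free energy, with its low modes treated after Grimme. In that treatment the entropy of each vibration lies between that of a harmonic oscillator and that of a free rotor, the softer the vibration the closer to the rotor, while zero-point energy and enthalpy stay harmonic. The saddle point now stands at a barrier of 28.9 kcal/mol above the isolated molecules, in free energy (low modes treated after Grimme, 298 K, 1 atm). Free energy instead of electronic energy raises the barrier counted from the separated molecules by 14.8 kcal/mol.

From where is a barrier for two partners counted: from the two molecules apart, or from the pair that they form? Taken from the pair, the step shows a barrier of 22.0 kcal/mol above the two partners' complex, in electronic energy. From the two partners' complex the electronic barrier is 7.9 kcal/mol higher than from the separate molecules. The free-energy count for the pair comes to a barrier of 23.6 kcal/mol above the two partners' complex, in free energy.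

And where does the step lead? This step shows a reaction energy that comes to -14.0 kcal/mol from the first minimum to the last, the products lying together as an ion pair (the zero here is the complex, not the separate molecules), in electronic energy. The potential imitates ωB97M-V with def2-TZVPD. A correction fitted to DFT on similar steps lowered the energy of the saddle point by three tenths of a kcal/mol.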